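`CC(=O)[C:8]#[N+:2][O-:4].FC(F)(F)[C:7]#[CH:1]`

Two bonds have to be made here, C8-C7 and O4-C1, and none of the drawn bonds is cut outright. The reaction is `CC(=O)[C:8]#[N+:2][O-:4].FC(F)(F)[C:7]#[CH:1]>>CC(=O)[c:8]1[n:2][o:4][cH:1][c:7]1C(F)(F)F`. One partner is `CC(=O)[C:8]#[N+:2][O-:4]`, a chain of three atoms, C8, N2 and O4, drawn with a positive charge on N2 and a negative one on O4; C8 also carries the acetyl group. The other partner is `FC(F)(F)[C:7]#[CH:1]`, an alkyne whose C7 bears the trifluoromethyl group and whose C1 bears a hydrogen. In the product `CC(=O)[c:8]1[n:2][o:4][cH:1][c:7]1C(F)(F)F` the acetyl group on C8 and the trifluoromethyl group on C7 stand on neighbouring ring carbons, and O4 is joined to the carbon that holds the hydrogen. The reacting atoms form a ring of five at the transition state.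

What does a chemist want to know about such a ring closure? How high is the climb? Where on the path does the top lie? How far have the two new bonds come at that point, and does the ring close in a single event or with a stop on the way?

Some conventions come ahead of any number. On the energies, what follows is electronic energy at B3LYP-D3(BJ)/def2-SVP in the gas phase wherever nothing else is named, with each barrier counted from the complex of the two partners. On the bonds, the bond orders are of Wiberg's kind, in the IAO basis.

Start at the reactant end of the path and look at the two gaps that have to close, carbon to carbon on one side, oxygen to carbon on the other. The calculation finds that at 2% of the stretch of the path in which the bonds change the electronic energy at B3LYP-D3(BJ)/def2-SVP in the gas phase is 9.6 kcal/mol above the complex of the two partners, with C8-C7 at 2.64 Å (bond order 0.06), O4-C1 at 2.44 Å (0.08).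

The next thing to look for is the top of the hill, with the same two distances and their bond orders as the things to read. There, at 30% of that stretch the energy is 14.8 kcal/mol, with C8-C7 at 2.33 Å (bond order 0.25), O4-C1 at 2.18 Å (0.25). This is the saddle point itself: the transition state lies at 30% of the stretch of the path in which the bonds change. On the question of its character, judged by how far the bond changes have come, the transition state is early. As for the two new bonds set side by side, C8-C7 and O4-C1 are about equally far along at the transition state.

What lies beyond the top? Look at the product end, where the two contacts have become ring bonds. In the computed path, at 99% of the stretch of the path in which the bonds change the electronic energy at B3LYP-D3(BJ)/def2-SVP in the gas phase is 59.4 kcal/mol below the complex of the two partners, with C8-C7 at 1.56 Å (bond order 1.13), O4-C1 at 1.38 Å (1.13). On the question of a stop on the way, the path runs in one stage.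

That leaves the height of the climb as a single figure. The path has a barrier in electronic energy above the complex of the two partners at B3LYP-D3(BJ)/def2-SVP in the gas phase that comes to 14.8 kcal/mol. Energies recomputed on the same geometries give a barrier in electronic energy above the complex of the two partners at ωB97M-V/def2-TZVP//B3LYP-D3(BJ)/def2-SVP in the gas phase that comes to 17.3 kcal/mol.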